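When one carbon bearing two fluorine atoms adds across a carbon-carbon double bond with two differently substituted ends, how evenly does it bind those ends at the transition state?

The step is drawn as `F[C:6]F.CC[C:5](C=O)=[CH2:8]>>CC[C@@:5]1(C=O)[C:6](F)(F)[CH2:8]1`. The step drawn here, read from left to right, is an addition of a singlet carbene to an alkene (cyclopropanation). Partner A is `F[C:6]F`, which bears C6, and partner B is `[CH2:8]=[C:5](C=O)CC`, which bears C5 and C8.

C6 carries the two fluorine atoms. C5 carries an ethyl group and an aldehyde group, while C8 is a methylene end. Two bonds form, C6-C8 and C6-C5, and C8-C5 drops to a single bond. The product holds a three-membered ring, with the ethyl and aldehyde groups on one ring carbon and the two fluorine atoms on another.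

The drawing leaves three matters open. Which partner gives electrons to the other? How far has each new bond come at the transition state? How high is the barrier, and where does the step end?

Start with the electrons. Two pairings of frontier orbitals are open to these molecules. In the calculation, the gap from the HOMO of partner B to the LUMO of partner A at B3LYP-D3(BJ)/def2-SVP, 4.7 eV, is smaller than the gap from the HOMO of partner A to the LUMO of partner B at B3LYP-D3(BJ)/def2-SVP, 6.5 eV. For what comes next, by bond order is meant the Wiberg bond order in the IAO basis, by charge the IAO charge, at B3LYP-D3(BJ)/def2-SVP. Does charge actually move between the partners? Partner B has given up 0.07 e of charge at the transition state.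

Now the geometry. How far from each of C5 and C8 does C6 stand at the saddle point? The optimised structure has lengths of 2.03 Å for C6-C8 and 2.61 Å for C6-C5 at the transition state. The bonds finish with C6-C8 at 1.47 Å at the product end of the path and C6-C5 at 1.50 Å. What do the bond orders say about the bonds in play? Here the bond order of C6-C5 at the transition state, 0.26, is smaller than that of C6-C8, 0.41, and the old double bond stands as C8-C5 with a bond order of 1.47 at the transition state. How much of each change has taken place? C6-C8 stands at 40% of its change in bond order, and C6-C5 stands at 27% of its change in bond order. On average the two forming bonds stand at 34% of their change in bond order, and the saddle point is early. The saddle point has a single imaginary frequency of 323i cm-1, and of the stretching of the two forming bonds in the imaginary mode, C6-C8 makes up 75%. The path has a single stage.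

What remains is the cost of reaching this point and the place where the step comes to rest. Unless the sentence names something else, read every energy as free energy (low modes after Grimme, 1 atm) at ωB97M-V/def2-TZVP on geometries from B3LYP-D3(BJ)/def2-SVP in the gas phase and every barrier as measured from the separated molecules. The climb comes out as a 21.4 kcal/mol barrier in free energy (low modes after Grimme, 1 atm) above the separated molecules at ωB97M-V/def2-TZVP//B3LYP-D3(BJ)/def2-SVP in the gas phase. The step closes with a reaction energy of -31.6 kcal/mol in free energy (low modes after Grimme, 1 atm) between the separate, relaxed molecules of the two sides at ωB97M-V/def2-TZVP//B3LYP-D3(BJ)/def2-SVP in the gas phase.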